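What do people mean by "the barrier" of this step, when one saddle point comes with several numbers?

Start with the structures: `FC(F)(F)[C:5]([CH:7]=[CH2:1])=[O:6].C/[CH:3]=[CH:9]\c1ccco1>>C[C@@H:3]1[O:6][C:5](C(F)(F)F)=[CH:7][CH2:1][C@@H:9]1c1ccco1`. On the left, C5 is the carbonyl carbon: it bears O6 and the trifluoromethyl group, and it is joined to C7, which carries the methylene end C1. In the other partner, C3 bears a methyl group, C9 bears a furan ring, and a double bond joins the two. C1-C9 forms and O6-C3 forms. C5-O6 drops to a single bond, C1-C7 drops to a single bond and C9-C3 drops to a single bond, while C7-C5 rises to a double bond. The product holds a ring of six atoms, five carbons and one oxygen, with the methyl group and the furan ring on neighbouring ring carbons.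

As drawn, from left to right, this step is a hetero-Diels-Alder reaction of a heterodiene with an alkene.

Now to your question, which really holds several. How high is the climb to the saddle point? From which point is that height counted? What becomes of the number when the level of theory changes, and what when a solvent surrounds the molecules?

We need a convention: unless something else is named, an energy here is an electronic energy at ωB97M-V/def2-TZVP on geometries from B3LYP-D3(BJ)/def2-SVP in the gas phase and a barrier is counted from the separated molecules. For the step as drawn, the saddle point carries a 20.2 kcal/mol barrier above the separated molecules, in electronic energy at ωB97M-V/def2-TZVP//B3LYP-D3(BJ)/def2-SVP in the gas phase.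

The path also has a minimum at its reactant end, where the two molecules sit together. Taken as the zero, that minimum gives the same saddle point a 26.6 kcal/mol barrier above the complex of the two partners, in electronic energy at ωB97M-V/def2-TZVP//B3LYP-D3(BJ)/def2-SVP in the gas phase. How far apart do the two zeros lie?

Counted from the complex of the two partners the barrier in electronic energy at B3LYP-D3(BJ)/def2-SVP in the gas phase is 9.3 kcal/mol higher than counted from the separated molecules. Keep basis-set superposition in mind: with a double-zeta basis, partners that sit close use each other's basis functions, so the complex and the saddle point both come out a few kcal/mol too low relative to the separated molecules.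

Now turn to the level of theory. What does each one give for the same structures?

With the saddle point and the minima on both sides kept as optimised at B3LYP-D3(BJ)/def2-SVP, the barrier in electronic energy above the separated molecules in the gas phase comes to 13.5 kcal/mol at B3LYP-D3(BJ)/def2-SVP, 23.2 kcal/mol at B3LYP/6-31G(d), 13.0 kcal/mol at B3LYP-D3(BJ)/6-31G(d), 15.9 kcal/mol at PBE0-D3(BJ)/def2-TZVP and 20.2 kcal/mol at ωB97M-V/def2-TZVP. Take the level of the geometries as the reference. From B3LYP-D3(BJ)/def2-SVP to B3LYP/6-31G(d)//B3LYP-D3(BJ)/def2-SVP the barrier, counted from the separated molecules, rises by 9.7 kcal/mol; both barriers are in electronic energy in the gas phase. Next, from B3LYP-D3(BJ)/def2-SVP to B3LYP-D3(BJ)/6-31G(d)//B3LYP-D3(BJ)/def2-SVP the barrier, counted from the separated molecules, moves by 0.5 kcal/mol: the two values count as about the same; both barriers are in electronic energy in the gas phase. And from B3LYP-D3(BJ)/def2-SVP to PBE0-D3(BJ)/def2-TZVP//B3LYP-D3(BJ)/def2-SVP the barrier, counted from the separated molecules, rises by 2.4 kcal/mol; both barriers are in electronic energy in the gas phase.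

Last come the surroundings, with a solvent treated as a continuum around the molecules. The barrier, counted from the separated molecules, moves by 0.4 kcal/mol on the way from the gas phase into a conductor-like polarizable continuum model of acetonitrile, at B3LYP-D3(BJ)/def2-SVP, in electronic energy: the two values count as about the same. With a second model of that solvent, the barrier, counted from the separated molecules, moves by 0.5 kcal/mol on the way from the gas phase into the SMD (solvation model based on density) continuum model of acetonitrile, at B3LYP-D3(BJ)/def2-SVP, in electronic energy: the two values count as about the same. Now the other solvent: the barrier, counted from the separated molecules, moves by 0.3 kcal/mol on the way from the gas phase into a conductor-like polarizable continuum model of toluene, at B3LYP-D3(BJ)/def2-SVP, in electronic energy: the two values count as about the same. With its second model, the barrier, counted from the separated molecules, moves by 0.9 kcal/mol on the way from the gas phase into the SMD (solvation model based on density) continuum model of toluene, at B3LYP-D3(BJ)/def2-SVP, in electronic energy: the two values count as about the same.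

And where does the step lead? The ring closure comes with a -22.5 kcal/mol reaction energy between the minima at the two ends of the path, in electronic energy at B3LYP-D3(BJ)/def2-SVP in the gas phase. The step has a -27.9 kcal/mol reaction energy between the minima at the two ends of the path, in electronic energy at ωB97M-V/def2-TZVP//B3LYP-D3(BJ)/def2-SVP in the gas phase.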